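`[Pd+:5]<-1<-2([c:1]3cc4c(cc3)nc(s4)NC([C@@H](S(=O)(O)=O)c3ccccc3)=O)(<-[CH2:4]=[CH2:6]1)<-[P:3](C)(c1ccccc1[P:2]2(C)C)C`

A: Next to the metal, Pd5 carries the aryl carbon C1 of a benzothiazole, the ethene carbons C4 and C6, and the phosphorus atoms P2 and P3. Here is the step: `[Pd+:5]<-1<-2([c:1]3cc4c(cc3)nc(s4)NC([C@@H](S(=O)(O)=O)c3ccccc3)=O)(<-[CH2:4]=[CH2:6]1)<-[P:3](C)(c1ccccc1[P:2]2(C)C)C>>[Pd+:5]<-1<-23(<-[c:1]4([CH2:4][CH2:6]3)[cH]2cc2nc(NC([C@@H](S(=O)(=O)O)c3ccccc3)=O)sc2c4)<-[P:2](C)(c2c([P:3]1(C)C)cccc2)C`

B: In the starting complex Pd5 holds bis(dimethylphosphino)benzene. Each phosphorus also bears methyl groups. The thiazole ring carries an amide leading to a carbon with a sulfonic acid group and a phenyl ring.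

A: Both energies and geometries stem from a neural network potential, OrbMol v2.

B: What kind of step is this?

A: What happens here is the shift of an aryl carbon from cationic palladium to a bound alkene.

B: Which atoms move?

A: In the drawing C1-C4 forms while Pd5-C4 breaks and Pd5-C1 loosens; C4-C6 drops from a double to a single bond, and Pd5-C6 goes from a dative to a single bond.

B: What do the marks stand for?

A: Arrows mark ligand atoms that lend electrons to the metal, and neighbouring carbons with arrows are held side-on as one unit. The system is a singly charged cation, taken without a counterion.

B: Which ligand stands across from which?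

A: At the start C1 stands across Pd5 from P3, at the end C6 from P2; rearranged forms were left out.

B: How does the alkene lie at the start?

A: The alkene starts near the plane of the other ligands, so no turn from an upright form is in the barrier.

B: How far has the new bond come?

A: C1-C4 stands at 2.04 Å at the transition state, against 2.72 Å in the first minimum and 1.52 Å in the second minimum. C6-C4 stands at 1.42 Å in the transition state, against 1.36 Å in the first minimum and 1.53 Å in the second minimum.

B: And the bonds to the metal?

A: Pd5-C1 is 2.07 Å in the first minimum and 2.14 Å at the saddle point. At the transition state Pd5-C4 comes to 2.30 Å; it is 2.34 Å in the first minimum and 2.72 Å in the second minimum. Pd5-C6 goes from 2.11 Å in the transition structure to 2.06 Å in the second minimum.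

B: And the phosphorus side?

A: Pd5-P3 is 2.34 Å in the first minimum, 2.27 Å at the transition state and 2.21 Å in the second minimum. Pd5-P2 goes from 2.25 Å in the first minimum to 2.30 Å in the transition structure and to 2.36 Å in the second minimum.

B: How do C1 and C6 sit around the metal?

A: The angle C1-Pd5-C6 is 108° in the first minimum and 92° in the transition state.

B: What holds the ring at the end?

A: At the end the ring that moved is held side-on by Pd5, through C1 and a neighbouring carbon, drawn as two arrows.

B: What stands behind the energies?

A: OrbMol v2 imitates ωB97M-V/def2-TZVPD, and a small network trained at this level on like steps corrected its electronic energies.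

B: Then the energies.

A: The scale is gas-phase electronic energy, from the first minimum.

B: The path starts with a climb of 9.4 kcal/mol to the saddle point.

A: The barrier comes from a single initial conformer.

B: The second minimum sits 18.2 kcal/mol below the first, and the profile then gives 27.6 kcal/mol for the reverse step.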